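Question: how high is the barrier for the addition of `O=[C:4]=[CH:6]F` to `CCC[CH:9]=[O:7]`, and what does that number depend on?

Fluorine and hydrogen sit on C6, the end carbon of the ketene, and next to it stands C4, which carries the ketene oxygen. A propyl chain and a hydrogen sit on C9, the aldehyde carbon, and O7 is its carbonyl oxygen. The new bonds are C6-C9 and C4-O7, while C6-C4 drops to a single bond and C9-O7 drops to a single bond. The product `CCC[C@@H]1OC(=O)[C@H]1F` is a β-lactone with a four-membered ring.

The forecaster reasoned that no catalyst or polar solvent would be there to stabilise a transition state of zwitterion-like character. The forecaster expected fluorine to sharpen the electrophilicity of C4 and to bring the barrier somewhat under that of unsubstituted ketene. The forecaster reasoned that trading two pi bonds for two sigma bonds would release much energy, and it expected the four-membered ring to take part of that back.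

The height itself comes next. Unless something else is named, an energy here is an electronic energy at ωB97M-V/def2-TZVP on geometries from B3LYP-D3(BJ)/def2-SVP in the gas phase, and a barrier is counted from the separated molecules. Counted this way, the saddle point stands at a barrier of 12.0 kcal/mol in electronic energy above the separated molecules at ωB97M-V/def2-TZVP//B3LYP-D3(BJ)/def2-SVP in the gas phase. The blind forecast of 30.0 kcal/mol for the barrier in electronic energy above the separated molecules at ωB97M-V/def2-TZVP//B3LYP-D3(BJ)/def2-SVP in the gas phase was 18.0 kcal/mol too high. The whole step comes with a reaction energy of -45.2 kcal/mol in electronic energy between the separate, relaxed molecules of the two sides at ωB97M-V/def2-TZVP//B3LYP-D3(BJ)/def2-SVP in the gas phase. On the energy of the whole step, the blind forecast of -20.0 kcal/mol for the reaction energy in electronic energy between the separate, relaxed molecules of the two sides at ωB97M-V/def2-TZVP//B3LYP-D3(BJ)/def2-SVP in the gas phase was 25.2 kcal/mol too high.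

That barrier is a bare electronic energy, and the same saddle point carries other numbers. Zero-point energy comes next, with a barrier of 14.0 kcal/mol in electronic energy with zero-point energy above the separated molecules at ωB97M-V/def2-TZVP//B3LYP-D3(BJ)/def2-SVP in the gas phase. Enthalpy brings a barrier of 13.3 kcal/mol in enthalpy above the separated molecules at ωB97M-V/def2-TZVP//B3LYP-D3(BJ)/def2-SVP in the gas phase. The step to free energy leads to a barrier of 25.6 kcal/mol in free energy (harmonic, 1 atm) above the separated molecules at ωB97M-V/def2-TZVP//B3LYP-D3(BJ)/def2-SVP in the gas phase. With the low modes treated after Grimme, the saddle point has a barrier of 26.5 kcal/mol in free energy (low modes after Grimme, 1 atm) above the separated molecules at ωB97M-V/def2-TZVP//B3LYP-D3(BJ)/def2-SVP in the gas phase.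

The standard state of a free energy for a dissolved species is a reference concentration of unit molarity, in place of a reference pressure. With that standard state the calculation has a barrier of 23.7 kcal/mol in free energy (harmonic, 1 M) above the separated molecules at ωB97M-V/def2-TZVP//B3LYP-D3(BJ)/def2-SVP in the gas phase, and the low modes after Grimme bring a barrier of 24.7 kcal/mol in free energy (low modes after Grimme, 1 M) above the separated molecules at ωB97M-V/def2-TZVP//B3LYP-D3(BJ)/def2-SVP in the gas phase.

The barrier can also be counted from a second starting point. From the complex of the two partners the saddle point stands at a barrier of 17.4 kcal/mol in electronic energy above the complex of the two partners at ωB97M-V/def2-TZVP//B3LYP-D3(BJ)/def2-SVP in the gas phase. Zero-point energy brings a barrier of 18.2 kcal/mol in electronic energy with zero-point energy above the complex of the two partners at ωB97M-V/def2-TZVP//B3LYP-D3(BJ)/def2-SVP in the gas phase. Enthalpy gives a barrier of 17.1 kcal/mol in enthalpy above the complex of the two partners at ωB97M-V/def2-TZVP//B3LYP-D3(BJ)/def2-SVP in the gas phase. Free energy from there comes to a barrier of 20.1 kcal/mol in free energy (harmonic, 1 atm) above the complex of the two partners at ωB97M-V/def2-TZVP//B3LYP-D3(BJ)/def2-SVP in the gas phase, and with the low modes after Grimme to a barrier of 19.6 kcal/mol in free energy (low modes after Grimme, 1 atm) above the complex of the two partners at ωB97M-V/def2-TZVP//B3LYP-D3(BJ)/def2-SVP in the gas phase. The molar standard state has a barrier of 20.1 kcal/mol in free energy (harmonic, 1 M) above the complex of the two partners at ωB97M-V/def2-TZVP//B3LYP-D3(BJ)/def2-SVP in the gas phase and a barrier of 19.6 kcal/mol in free energy (low modes after Grimme, 1 M) above the complex of the two partners at ωB97M-V/def2-TZVP//B3LYP-D3(BJ)/def2-SVP in the gas phase.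

The gap between the two zeros has a number of its own. Counted from the complex of the two partners the barrier in electronic energy at B3LYP-D3(BJ)/def2-SVP in the gas phase is 7.1 kcal/mol higher than counted from the separated molecules. Keep basis-set superposition in mind: with a double-zeta basis, partners that sit close use each other's basis functions, so the complex and the saddle point both come out a few kcal/mol too low relative to the separated molecules.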